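Look at the reactant `N[C:1]1=[C:7](O)C[O:3][C:2]1=O` with me and read off what sits where. You see a ring of five atoms: C1, C7, a methylene carbon, O3 and C2. C1 bears an amino group, C7 bears a hydroxyl group, and C2 is a carbonyl carbon bonded to the ring oxygen O3. C1 and C7 are drawn with a double bond between them.

Now look at the product `N[C:1](=[C:2]=O)[C:7]1(O)C[O:3]1`. What has happened to O3? It has left C2 and sits on C7: C2-O3 breaks and C7-O3 forms. O3 is still joined to the methylene carbon, which is still joined to C7, so a ring of three atoms closes. C7 keeps its hydroxyl group. And the carbon chain? C7-C1 drops to a single bond, and C2-C1 rises to a double bond, so C2 now stands between two double bonds, one to C1 and one to its own oxygen. C1 keeps its amino group.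

Which atoms take part at the saddle point? C1, C2, O3 and C7, and there they form a ring of four atoms.

The questions for you are these. How high is the barrier for moving O3 from C2 to C7? How many kilocalories does that number move when the functional and the basis set change?

Before any energy, the convention: what follows is electronic energy at B3LYP-D3(BJ)/def2-SVP in the gas phase wherever nothing else is named, with each barrier counted from the minimum at the reactant end of the path.

For the climb the calculation gives a barrier of 70.6 kcal/mol in electronic energy above the minimum at the reactant end of the path at B3LYP-D3(BJ)/def2-SVP in the gas phase. For the whole step it gives a reaction energy of 55.8 kcal/mol in electronic energy between the minima at the two ends of the path at B3LYP-D3(BJ)/def2-SVP in the gas phase.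

Now take the second functional. On this step the calculation gives a barrier of 74.8 kcal/mol in electronic energy above the minimum at the reactant end of the path at M06-2X/def2-TZVP//B3LYP-D3(BJ)/def2-SVP in the gas phase. As for the shift, going from B3LYP-D3(BJ)/def2-SVP to M06-2X/def2-TZVP//B3LYP-D3(BJ)/def2-SVP, in electronic energy in the gas phase, raises the barrier, counted from the minimum at the reactant end of the path, by 4.3 kcal/mol. Between the two ends the calculation gives a reaction energy of 51.9 kcal/mol in electronic energy between the minima at the two ends of the path at M06-2X/def2-TZVP//B3LYP-D3(BJ)/def2-SVP in the gas phase.

And the third functional? Here the calculation gives a barrier of 71.3 kcal/mol in electronic energy above the minimum at the reactant end of the path at ωB97M-V/def2-TZVP//B3LYP-D3(BJ)/def2-SVP in the gas phase, and for the whole step it gives a reaction energy of 52.8 kcal/mol in electronic energy between the minima at the two ends of the path at ωB97M-V/def2-TZVP//B3LYP-D3(BJ)/def2-SVP in the gas phase. As for this shift, going from B3LYP-D3(BJ)/def2-SVP to ωB97M-V/def2-TZVP//B3LYP-D3(BJ)/def2-SVP, in electronic energy in the gas phase, moves the barrier, counted from the minimum at the reactant end of the path, by 0.7 kcal/mol, which counts as about the same.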